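Start with what you can read off the drawing, the groups on and next to the reacting atoms: `C[C:9]#[N+:3][CH-:4][C:5](Cl)=[CH2:1]>>C[C:9]1=[N:3][CH:4]=[C:5](Cl)[CH2:1]1`. The step drawn here, read from left to right, is a 1,5-electrocyclisation of a C-vinyl nitrile ylide. What sits at the two ends that meet? C9 carries a methyl group, and C1 is a methylene end. C1 is bonded to C5, which bears the chlorine, and C5 is joined to C4, a carbon with one hydrogen and a formal negative charge. C4 is bonded to N3, which has the formal positive charge and a triple bond to C9. What is the molecule on the left? An open chain carrying both formal charges. And the one on the right? A neutral five-membered ring containing one nitrogen. Which bond is new? C9-C1 forms, and no bond breaks. C5-C1 drops to a single bond, C4-C5 rises to a double bond, and C9-N3, drawn triple on the left, is drawn double on the right.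

The comparison is of electronic energies in the gas phase; the two levels differ in how the energy is computed, not in the structures: the geometries are those of B3LYP-D3(BJ)/def2-SVP; by reaction energy is meant the difference between the reactant and the product, each at its lowest located minimum. This step's reaction energy reads -39.7 kcal/mol at B3LYP-D3(BJ)/def2-SVP and -49.3 kcal/mol at ωB97M-V/def2-TZVP: the reaction energy shifts by -9.6 kcal/mol. Among the 99 steps counted for this class, the shift has a median of -8.9 kcal/mol, eight of ten from -9.8 kcal/mol to -7.5 kcal/mol; this step is among those counted and lies inside that span. For a further step in this class, the estimate of the reaction energy at ωB97M-V/def2-TZVP is the value at B3LYP-D3(BJ)/def2-SVP less 8.9 kcal/mol, allowing 1.4 kcal/mol (how far that span reaches from its median); the margin is on the shift between the two levels alone, not on how accurate either level is. On this step: -39.7 kcal/mol less 8.9 kcal/mol gives -48.6 kcal/mol, where ωB97M-V/def2-TZVP gives -49.3 kcal/mol, 0.7 kcal/mol away, inside the margin.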